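Notes to self on this fork. All four paths start from the same pair of molecules: the dipole `C=C/[CH:3]=[N+:4](/C)[CH2-:2]` and the alkene `C/[CH:8]=[CH:5]\OC(F)(F)F`. The dipole runs C3, N4, C2, with a vinyl group on C3 and a methyl group on N4. The alkene carries a methyl group on C8 and a trifluoromethoxy group on C5. In every path two bonds form, joining the two ends of the dipole to the two alkene carbons. The new ring holds five atoms: N4, C2, C3 and the two alkene carbons. C3-N4 drops to a single bond, and C5-C8 drops to a single bond.

The fork has two parts. One is the pairing of the atoms. Path 2 is drawn as `C=C/[CH:3]=[N+:4](/C)[CH2-:2].C/[CH:8]=[CH:5]\OC(F)(F)F>>C=C[C@H:3]1[N:4](C)[CH2:2][C@@H:5](OC(F)(F)F)[C@H:8]1C`: C3-C8 and C2-C5 form, and path 1 makes the same two bonds. Path 4 is drawn as `C=C/[CH:3]=[N+:4](/C)[CH2-:2].C/[CH:8]=[CH:5]\OC(F)(F)F>>C=C[C@@H:3]1[N:4](C)[CH2:2][C@H:8](C)[C@@H:5]1OC(F)(F)F`: C3-C5 and C2-C8 form, and path 3 makes those same two bonds. The other part is the name of the transition state: path 2 and path 4 are exo, path 3 and path 1 are endo.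

Three questions are open. How far have the new bonds come at each transition state? How high is each barrier? Can the calculation separate the four?

Bond progress needs its convention: bond orders are Wiberg bond orders in the IAO basis, at B3LYP-D3(BJ)/def2-SVP. Take path 2. C3-C8 stands at 22% of its change in bond order at the transition state of path 2, and C2-C5 stands at 31% of its change in bond order. For the pair, the two forming bonds have made 26% of their change in bond order on average, with a synchronicity of 0.83 at the transition state of path 2.

Path 4 has the other pairing and the same name, exo. C3-C5 stands at 21% of its change in bond order at the transition state of path 4, and C2-C8 stands at 32% of its change in bond order. For the pair, the two forming bonds have made 27% of their change in bond order on average, with a synchronicity of 0.80 at the transition state of path 4.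

Path 3 keeps that pairing and goes endo. C3-C5 stands at 24% of its change in bond order at the transition state of path 3, and C2-C8 stands at 32% of its change in bond order. For the pair, the two forming bonds have made 28% of their change in bond order on average, with a synchronicity of 0.87 at the transition state of path 3.

Path 1 returns to the pairing of path 2, as endo. C3-C8 stands at 24% of its change in bond order at the transition state of path 1, and C2-C5 stands at 32% of its change in bond order. For the pair, the two forming bonds have made 28% of their change in bond order on average, with a synchronicity of 0.87 at the transition state of path 1.

Where do these saddle points stand on the way to product? The transition state is early in all four paths.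

Now the energies. Unless the sentence names something else, read every energy as electronic energy at ωB97M-V/def2-TZVP on geometries from B3LYP-D3(BJ)/def2-SVP in the gas phase and every barrier as measured from the separated molecules. The four barriers stand, in rising order of the barrier in electronic energy above the separated molecules at ωB97M-V/def2-TZVP//B3LYP-D3(BJ)/def2-SVP in the gas phase: path 2, 2.8 kcal/mol, and path 4, 2.8 kcal/mol, and path 3, 3.0 kcal/mol, and path 1, 3.1 kcal/mol, about the same.

Path 2 and path 4 share the name exo and differ in pairing. The barrier in electronic energy above the separated molecules at ωB97M-V/def2-TZVP//B3LYP-D3(BJ)/def2-SVP in the gas phase of path 4 and that of path 2 lie 0.0 kcal/mol apart, which counts as about the same, and path 2 and path 4 lie too close to name a winner.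

Now the two endo paths, each set beside path 2. The barrier in electronic energy above the separated molecules at ωB97M-V/def2-TZVP//B3LYP-D3(BJ)/def2-SVP in the gas phase of path 3 and that of path 2 lie 0.2 kcal/mol apart, which counts as about the same. The barrier in electronic energy above the separated molecules at ωB97M-V/def2-TZVP//B3LYP-D3(BJ)/def2-SVP in the gas phase of path 2 and that of path 1 lie 0.3 kcal/mol apart, which counts as about the same. Across the series, the calculation finds a range of 0.3 kcal/mol between the lowest and the highest value of the barrier in electronic energy above the separated molecules at ωB97M-V/def2-TZVP//B3LYP-D3(BJ)/def2-SVP in the gas phase in the series.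

Each path ends at its own product. On the product side the paths stand, in rising order of the reaction energy in electronic energy between the separate, relaxed molecules of the two sides at ωB97M-V/def2-TZVP//B3LYP-D3(BJ)/def2-SVP in the gas phase: path 1, -70.0 kcal/mol, and path 3, -69.6 kcal/mol, about the same; path 2, -67.8 kcal/mol, and path 4, -67.8 kcal/mol, about the same.

Finally, a second set of barriers for the notes. Path 2 has a barrier of -1.0 kcal/mol in electronic energy above the separated molecules at B3LYP-D3(BJ)/def2-SVP in the gas phase on path 2. Path 4 has a barrier of -0.7 kcal/mol in electronic energy above the separated molecules at B3LYP-D3(BJ)/def2-SVP in the gas phase on path 4. Path 3 has a barrier of 0.2 kcal/mol in electronic energy above the separated molecules at B3LYP-D3(BJ)/def2-SVP in the gas phase on path 3. Path 1 has a barrier of 0.2 kcal/mol in electronic energy above the separated molecules at B3LYP-D3(BJ)/def2-SVP in the gas phase on path 1.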